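`C=N/[CH:2]=[C:7](/[OH:5])[C:6](N)=O`

Look at the bonds that have to be made and broken. C6-C2 forms, and C6-C7 breaks. Read that on the labelled reaction, `C=N/[CH:2]=[C:7](/[OH:5])[C:6](N)=O>>[H]/[O+:5]=[C-:7]/[CH:2](N=C)[C:6](N)=O`. C6 is the carbon of the amide group. In the reactant `C=N/[CH:2]=[C:7](/[OH:5])[C:6](N)=O` it is bonded to C7, the carbon that bears the hydroxyl oxygen O5. In the product `[H]/[O+:5]=[C-:7]/[CH:2](N=C)[C:6](N)=O` the amide group stands on the neighbouring carbon C2, the one that carries the imine nitrogen. What is left at C7? As drawn, C7 has a formal negative charge and O5 a formal positive one, and the bond between them is now drawn double. C7-C2, drawn double in the reactant, drops to a single bond.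

How many atoms take part where the amide group passes across? C6, C7 and C2 form a ring of three atoms at the saddle point.

Now you need an energy, and an energy needs a convention. For everything I say from now on, barriers are counted from the minimum at the reactant end of the path; unless something else is named they are given in electronic energy, in the gas phase, at B3LYP-D3(BJ)/def2-SVP. The saddle point and the minima on both sides of it were optimised at B3LYP-D3(BJ)/def2-SVP. Every other level is a single point on those structures.

Two questions stay open. How high is the climb to the saddle point at the geometry's own level? And how does the number move when you change the level?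

For the three levels side by side, the barrier in electronic energy above the minimum at the reactant end of the path in the gas phase, always with the saddle point and the minima on both sides as optimised at B3LYP-D3(BJ)/def2-SVP, comes to 81.5 kcal/mol at B3LYP-D3(BJ)/def2-SVP, 77.2 kcal/mol at M06-2X/def2-TZVP and 76.0 kcal/mol at ωB97M-V/def2-TZVP.

Take the shifts one level at a time. Which way does the first one go, and by how much? In the calculation, set against B3LYP-D3(BJ)/def2-SVP, M06-2X/def2-TZVP//B3LYP-D3(BJ)/def2-SVP lowers the barrier, counted from the minimum at the reactant end of the path, by 4.3 kcal/mol, both in electronic energy in the gas phase. And the other level? There, set against B3LYP-D3(BJ)/def2-SVP, ωB97M-V/def2-TZVP//B3LYP-D3(BJ)/def2-SVP lowers the barrier, counted from the minimum at the reactant end of the path, by 5.6 kcal/mol, both in electronic energy in the gas phase.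

What of the product end of the path? The optimisation level yields a 64.0 kcal/mol reaction energy in electronic energy between the minima at the two ends of the path at B3LYP-D3(BJ)/def2-SVP in the gas phase. The next level in our order returns a 57.4 kcal/mol reaction energy in electronic energy between the minima at the two ends of the path at M06-2X/def2-TZVP//B3LYP-D3(BJ)/def2-SVP in the gas phase. The remaining one comes out with a 54.4 kcal/mol reaction energy in electronic energy between the minima at the two ends of the path at ωB97M-V/def2-TZVP//B3LYP-D3(BJ)/def2-SVP in the gas phase.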